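Start with what sits on the reacting atoms in `Fc1c(F)c(F)c([C@@H:3]([CH:2]=[CH2:1])[O:5][C:9]#[N:4])c(F)c1F>>Fc1c(F)c(F)c(/[CH:3]=[CH:2]/[CH2:1][N:4]=[C:9]=[O:5])c(F)c1F`. On the left, C3 carries one hydrogen, the oxygen O5, the vinyl group made of C2 and C1, and a benzene ring. One carbon of that ring is bound to C3, and each of the other five bears a fluorine, which makes it a pentafluorophenyl group. Next to C3, the vinyl carbon C2 bears a single hydrogen. C1, the end of the vinyl group, bears two hydrogens. O5 stands between C3 and the cyano group, whose carbon C9 is triple-bonded to the terminal nitrogen N4. C3 is also drawn as a stereocentre, with its configuration given.

The step drawn here, read from left to right, is a [3,3]-sigmatropic rearrangement of an allylic cyanate or thiocyanate to an isocyanate or isothiocyanate.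

So what has to change? Walk along the chain of the reacting atoms: N4, C9, O5, C3, C2, C1. Its two ends are the atoms that meet, and N4-C1 forms. In the middle of the chain, O5-C3 breaks. That is one bond formed and one broken, and the remaining four bonds of the chain change their order. C3-C2 rises to a double bond, and C2-C1 drops to a single bond. At the other end of the chain, C9-O5 rises to a double bond, while N4-C9 goes from a triple to a double bond.

Where does each group end up? The pentafluorophenyl group stays on C3, which now keeps one hydrogen and is an alkene carbon, so the stereocentre of the left side is gone. As drawn, the ring on C3 and the methylene carbon C1 on C2 stand trans across the new double bond. C1 now bears N4 and its two hydrogens. The two ends of the old cyanate group have traded places: N4 was terminal and now stands between C1 and C9, while O5 was bound to two carbons and is now the terminal atom of the isocyanate group. At the saddle point, the six atoms C1, C2, C3, O5, C9 and N4 form a ring.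

Energies are electronic, at B3LYP-D3(BJ)/def2-SVP in the gas phase, counted from the minimum at the reactant end of the path; how far a bond has come means the share made of its change in Wiberg bond order between the path's two ends. The barrier comes to 9.5 kcal/mol, the reaction energy to -36.4 kcal/mol. The saddle point in numbers: N4-C1 2.65 Å (bond order 0.11) and O5-C3 1.98 Å (bond order 0.37). At the saddle point the two forming and breaking bonds have come 33% of their way on the mean; its class, 162 steps computed alike, has a median of 38%, with eight of ten from 34% to 41%: this step lies at the lower edge of that span, within a point of its end. These steps split at their median reaction energy, -29.8 kcal/mol: the more downhill half has its saddle points at a median of 36%, the other half at 40%: in this class the bonds have come less far at the saddle points of the more downhill steps; this step is of the more downhill half. Three classes, computed alike and ordered by their median reaction energies, each with that median and, behind it, the median of how far the bonds have come at its saddle points: a 1,3-dipolar cycloaddition of a nitrile imine to an alkene, 273 steps: -56.0 kcal/mol, 23%; this step's class, 162 steps: -29.8 kcal/mol, 38%; a retro-hetero-Diels-Alder loss of carbon dioxide from a 3,6-dihydro-2-pyranone to a diene, 409 steps: -0.4 kcal/mol, 53%. On a next step of this step's class allow for 4 points to either side of the class's median: eight of ten or more of its steps lie within that; less far the more downhill that next step is. For steps of this kind the more reliable ωB97M-V/def2-TZVP puts the reaction energy about 6 kcal/mol higher than B3LYP-D3(BJ)/def2-SVP does, which would make it about -30 kcal/mol for this step. ωB97M-V/def2-TZVP also gives this step a barrier of 15.2 kcal/mol. At ωB97M-V/def2-TZVP the median reaction energy for this step's class would be about -24 kcal/mol in place of -29.8 kcal/mol.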